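I start with the drawing: `[CH:4]#[N+:5][CH2-:2].C[C:8]#[C:7]c1ccoc1>>C[C:8]1=[C:7](c2ccoc2)[CH2:2][N:5]=[CH:4]1`. C2 is a methylene end, bonded to N5. C4 carries one hydrogen and is joined to N5 by a triple bond. On the other partner, C7 carries the furan ring and C8 carries a methyl group. C7 and C8 share the alkyne triple bond. Two bonds form: C4-C8 and C2-C7. The product is drawn with a five-membered ring.

The step drawn here, read from left to right, is a 1,3-dipolar cycloaddition of a nitrile ylide to an alkyne.

What height should I look for? The forecaster reasoned that the ylide was a very reactive dipole. It expected only a small distortion on the way to the saddle point. The forecaster thought the alkyne was unactivated, with methyl and furyl both acting as donors. That should push the barrier up against an electron-poor alkyne. The forecaster judged the dipole and the alkyne against each other to name its barrier. The forecaster reasoned that high-energy pi bonds would give way to new single bonds and a ring, so the gain should be very large. It expected lost conjugation of the furyl ring to temper that gain slightly, but that premise is mistaken: in the drawn product the furyl ring stays conjugated with the C7-C8 double bond.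

Time for an energy. What follows is electronic energy at ωB97M-V/def2-TZVP on geometries from B3LYP-D3(BJ)/def2-SVP in the gas phase wherever nothing else is named, with each barrier counted from the separated molecules. The climb to the saddle point comes out as an 11.5 kcal/mol barrier in electronic energy above the separated molecules at ωB97M-V/def2-TZVP//B3LYP-D3(BJ)/def2-SVP in the gas phase. On this height, the blind forecast of 12.0 kcal/mol for the barrier in electronic energy above the separated molecules at ωB97M-V/def2-TZVP//B3LYP-D3(BJ)/def2-SVP in the gas phase came out 0.5 kcal/mol too high, which counts as a hit.

I take the kinds of energy one at a time. Zero-point energy is the vibrational energy a molecule keeps even at absolute zero. With it in, I reach a 12.7 kcal/mol barrier in electronic energy with zero-point energy above the separated molecules at ωB97M-V/def2-TZVP//B3LYP-D3(BJ)/def2-SVP in the gas phase. Enthalpy comes next, with a 12.1 kcal/mol barrier in enthalpy above the separated molecules at ωB97M-V/def2-TZVP//B3LYP-D3(BJ)/def2-SVP in the gas phase. Free energy gives a 25.1 kcal/mol barrier in free energy (harmonic, 1 atm) above the separated molecules at ωB97M-V/def2-TZVP//B3LYP-D3(BJ)/def2-SVP in the gas phase. The Grimme treatment of the low modes gives a 25.1 kcal/mol barrier in free energy (low modes after Grimme, 1 atm) above the separated molecules at ωB97M-V/def2-TZVP//B3LYP-D3(BJ)/def2-SVP in the gas phase. Changing the standard state brings me to a 23.3 kcal/mol barrier in free energy (harmonic, 1 M) above the separated molecules at ωB97M-V/def2-TZVP//B3LYP-D3(BJ)/def2-SVP in the gas phase. With both changes in place I have a 23.2 kcal/mol barrier in free energy (low modes after Grimme, 1 M) above the separated molecules at ωB97M-V/def2-TZVP//B3LYP-D3(BJ)/def2-SVP in the gas phase.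

Now the zero of the count. The two partners also form a complex, and I can start from that minimum. From there the calculation has a 15.3 kcal/mol barrier in electronic energy above the complex of the two partners at ωB97M-V/def2-TZVP//B3LYP-D3(BJ)/def2-SVP in the gas phase. The same complex serves as the zero for a 19.3 kcal/mol barrier in free energy (harmonic, 1 M) above the complex of the two partners at ωB97M-V/def2-TZVP//B3LYP-D3(BJ)/def2-SVP in the gas phase.

That settles the climb. Now I go to where the step leads. The path ends with a reaction energy of -90.3 kcal/mol in electronic energy between the minima at the two ends of the path at ωB97M-V/def2-TZVP//B3LYP-D3(BJ)/def2-SVP in the gas phase. The two sides show a reaction energy of -94.0 kcal/mol in electronic energy between the separate, relaxed molecules of the two sides at ωB97M-V/def2-TZVP//B3LYP-D3(BJ)/def2-SVP in the gas phase. The blind forecast of -70.0 kcal/mol for the reaction energy in electronic energy between the separate, relaxed molecules of the two sides at ωB97M-V/def2-TZVP//B3LYP-D3(BJ)/def2-SVP in the gas phase came out 24.0 kcal/mol too high.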